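What barrier and what transition state belong to the step `COC(=O)c1ccc([CH2:3][C:7](=[O:5])[N-:8][Br:6])cc1>>COC(=O)c1ccc([CH2:3][N:8]=[C:7]=[O:5])cc1.[Br-:6]`?

The forecaster saw the two sides of this equation, the bonds that change, the level, the medium and what was asked. It saw no number of the calculation: no energy, no distance and no bond order.

The structures themselves can be read as follows. The reactant is an anion with the formal negative charge on N8. N8 carries Br6 and is joined to the carbonyl carbon C7, which also holds O5 and the methylene carbon C3. C3 stands on a benzene ring, and the ester group sits on the ring carbon opposite. As drawn, C3-N8 forms, while C3-C7 and N8-Br6 break. C7-N8 rises to a double bond in the product, C3 ends on N8, and Br6 leaves as bromide. The ring and the ester group stay as they are on both sides of the equation.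

As drawn, from left to right, this step is a Hofmann rearrangement of an N-haloamide anion to an isocyanate and a halide ion.

The forecaster reasoned that the nitrogen lone pair would push out the bromide, and that C3 would slide across from C7 to N8 in the same motion. The forecaster reasoned that a benzylic carbon should migrate readily because the ring could stabilise the partial positive charge on it. It expected the ester group on the ring to damp that help somewhat. The forecaster argued that bromide should leave well. It reasoned that the polar continuum should solvate the departing negative charge and should lower the barrier. From these factors the forecaster inferred a single figure for the barrier.

The geometry was the forecaster's next concern. The forecaster pictured the nitrogen-bromine bond as clearly stretched at the transition state because the departure of bromide should lead the motion. It expected the new carbon-nitrogen bond to be only partly made, with C3 roughly midway between C7 and N8 in a three-centre arrangement. The forecaster inferred one distance for each of these two bonds. The forecaster judged that bond making and bond breaking should have come roughly equally far, and it concluded that the transition state would stand central on the path.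

For the energies, the level is ωB97M-V/def2-TZVP//B3LYP-D3(BJ)/ma-def2-SVP (with p functions on hydrogen) in a conductor-like polarizable continuum model of water and the energies are given in electronic energy, unless something else is named; a barrier is counted from the reactant at its lowest located minimum; the geometries were optimised in that medium too. For the height of the step, the calculation gives a barrier in electronic energy above the reactant at its lowest located minimum at ωB97M-V/def2-TZVP//B3LYP-D3(BJ)/ma-def2-SVP (with p functions on hydrogen) in a conductor-like polarizable continuum model of water that comes to 19.8 kcal/mol. The blind forecast of 22.0 kcal/mol for the barrier in electronic energy above the reactant at its lowest located minimum at ωB97M-V/def2-TZVP//B3LYP-D3(BJ)/ma-def2-SVP (with p functions on hydrogen) in a conductor-like polarizable continuum model of water was 2.2 kcal/mol too high. Taken from side to side, the step comes with a -34.6 kcal/mol reaction energy in electronic energy between the separate, relaxed molecules of the two sides at ωB97M-V/def2-TZVP//B3LYP-D3(BJ)/ma-def2-SVP (with p functions on hydrogen) in a conductor-like polarizable continuum model of water.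

Next comes the geometry, one bond at a time, beginning with the bond that forms. The optimised structure has C3-N8 measuring 2.12 Å at the transition state and C3-N8 measuring 1.45 Å at the product end of the path. The blind forecast of 2.00 Å for C3-N8 at the transition state was 0.12 Å too short, which counts as a hit. The bond to bromine has N8-Br6 measuring 1.96 Å at the reactant end of the path and N8-Br6 measuring 2.57 Å at the transition state. The forecast of 2.40 Å for N8-Br6 was 0.17 Å too short. The bond that C3 gives up at C7 shows C3-C7 measuring 1.55 Å at the reactant end of the path and C3-C7 measuring 1.79 Å at the transition state. C3 thus lies nearer to C7 than to N8 at the transition state, whereas the forecaster expected it roughly midway.

What motion carries the molecule across the saddle point? The path runs in one stage, over a saddle point with a single imaginary frequency of 467i cm-1. C3-N8 makes up 19% of the stretching of the three forming and breaking bonds in the imaginary mode, C3-C7 makes up 42% of the stretching of the three forming and breaking bonds in the imaginary mode, and N8-Br6 makes up 40% of the stretching of the three forming and breaking bonds in the imaginary mode.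

The electronic side of the step remains to be read. Bond orders are Wiberg bond orders in the IAO basis and charges are IAO charges, at B3LYP-D3(BJ)/ma-def2-SVP (with p functions on hydrogen). On the atom that departs, the calculation has Br6 with a charge of -0.11 e at the reactant end of the path and Br6 with a charge of -0.70 e at the transition state. Its neighbour shows N8 with a charge of -0.58 e at the reactant end of the path and N8 with a charge of -0.37 e at the transition state. The bond order of C3-C7 at the transition state, 0.51, is larger than that of N8-Br6, 0.31, and the same structure has a bond order of 0.26 for C3-N8 at the transition state. Around C7 there stand a bond order of 1.77 for C7-N8 and a bond order of 1.62 for C7-O5.

How far have the bonds come? C3-N8 has made 25% of its change in bond order, C3-C7 has made 44% of its change in bond order, and N8-Br6 has made 66% of its change in bond order. Bond breaking has thus come further than bond making, whereas the forecaster expected them to be roughly equally advanced. The three forming and breaking bonds have made 45% of their change in bond order on average, with a synchronicity of 0.77 at the transition state. At the transition state, N8-Br6 is further along than C3-N8, and at the transition state, C3-C7 is less advanced than N8-Br6. Along the path C3-N8 lags behind N8-Br6. On the position of the saddle point along the path, the blind forecast that the transition state would be central holds: this is a central transition state.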